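The forecaster in this case could see the structures, the bonds that change, the level and the medium, and it could see no number of the calculation. Put yourself in its place and read the reaction as drawn: `[H]/[N:6]=[CH:4]\C=C.C=[N:7][CH:8](C)[CH3:2]>>C[CH:8]=[CH2:2].C=C[CH:4]([N:7]=C)[NH2:6]`. Partner A is `[H]/[N:6]=[CH:4]\C=C`, which bears C4 and N6, and partner B is `C=[N:7][CH:8](C)[CH3:2]`, which bears C2, N7, C8 and H2.

What has to happen? Trace the atoms. C8 carries N7 and two methyl groups, and C2 is one of those methyl carbons. H2 sits on C2 and ends up on N6. C2-H2 breaks, C8-N7 breaks, H2-N6 forms as a new bond and N7-C4 forms as a new bond. That makes two bonds formed and two broken. C4-N6 drops to a single bond and C8-C2 rises to a double bond. One product is `[CH2:2]=[CH:8]C`, and the other is `C=C[CH:4]([NH2:6])[N:7]=C`, in which C4 bears both nitrogens. Count N6, C4, N7, C8, C2 and H2, and you have a ring of six atoms closing in the transition state.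

What would someone with only this in hand conclude? The forecaster reasoned that the cost would lie in breaking C2-H2 and C8-N7, two strong sigma bonds. It thought that the new bonds would be only partly formed at the saddle point. The vinyl group on C4 should make that carbon somewhat less eager to accept a nitrogen. C8 should give the growing carbon-carbon double bond no special help. The forecaster guessed a figure for the barrier from these costs. And the position of the saddle point? The forecaster reasoned that the bonds exchanged should nearly balance in energy, so the transition state should sit near the middle of the path. H2 should then stand about midway between C2 and N6, the carbon side slightly the shorter.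

Now turn to the calculation, with one convention: what follows is electronic energy at ωB97M-V/def2-TZVP on geometries from B3LYP-D3(BJ)/def2-SVP in the gas phase wherever nothing else is named, with each barrier counted from the separated molecules. How high is the climb? It comes out as a 64.4 kcal/mol barrier in electronic energy above the separated molecules at ωB97M-V/def2-TZVP//B3LYP-D3(BJ)/def2-SVP in the gas phase. The blind forecast of 40.0 kcal/mol for the barrier in electronic energy above the separated molecules at ωB97M-V/def2-TZVP//B3LYP-D3(BJ)/def2-SVP in the gas phase lies 24.4 kcal/mol under the calculated value.

Next, follow the hydrogen. For the bond it leaves, the optimised structures have a C2-H2 distance of 1.10 Å at the reactant end of the path and a C2-H2 distance of 1.47 Å at the transition state. The forecast of 1.33 Å for C2-H2 is 0.14 Å shorter than the calculated value. Its landing on N6 involves an H2-N6 distance of 1.02 Å at the product end of the path and an H2-N6 distance of 1.27 Å at the transition state. The forecast of 1.38 Å for H2-N6 is 0.11 Å longer than the calculated value.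

What about the heavy atoms? The bond from N7 to C8 has a C8-N7 distance of 1.46 Å at the reactant end of the path and a C8-N7 distance of 1.61 Å at the transition state. The bond from N7 to C4 shows an N7-C4 distance of 1.51 Å and an N7-C4 distance of 1.46 Å at the product end of the path.

Which way does electron density run between the partners? Look at the frontier orbitals: the gap from the HOMO of partner A to the LUMO of partner B at B3LYP-D3(BJ)/def2-SVP, 7.0 eV, is larger than the gap from the HOMO of partner B to the LUMO of partner A at B3LYP-D3(BJ)/def2-SVP, 5.4 eV. From here on, bond orders are Wiberg bond orders in the IAO basis and charges are IAO charges, at B3LYP-D3(BJ)/def2-SVP. In the computed structure, partner B has given up 0.25 e of charge at the transition state, and partner A has taken up 0.25 e of charge at the transition state.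

What of the order of events? The path runs in two stages through a single transition state, with no minimum between them. Along the path N7-C4 changes before C2-H2, and along the path C2-H2 and H2-N6 change together.

You can now read the bonds one by one. The bond order of H2-N6 at the transition state, 0.49, is smaller than that of N7-C4, 0.88, and the bond order of C2-H2 at the transition state, 0.42, is smaller than that of C8-N7, 0.77. The two bonds that change order show C4-N6 with a bond order of 1.09 at the transition state and C8-C2 with a bond order of 1.12.

How far has each bond come? N7-C4 has made 90% of its change in bond order, and C8-N7 has made 22% of its change in bond order. On the hydrogen's route, C2-H2 has made 57% of its change in bond order, and H2-N6 has made 55% of its change in bond order. On average the four forming and breaking bonds stand at 56% of their change in bond order. The blind forecast that the transition state would be central holds: the saddle point is central.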